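For the step `CO[c:1]1[cH:4][cH:7]o[cH:9]1.C[N:5]=[O:8]>>CO[C:1]1=[CH:4][C@@H:7]2O[C@H:9]1[N:5](C)[O:8]2`, how high is the barrier in two kinds of calculation on one set of geometries, where does this step stand among the steps of its class, and what is to be allowed for on a next step of that class? The left-hand molecule is a furan ring with a methoxy group on C1. C1 is one of the two inner carbons of the unit C9, C1, C4, C7, and C9 and C7 are the ends of that unit. The ring oxygen is bonded to both ends, and C9, C7 and C4 each carry one hydrogen. The other molecule is nitrosomethane, with a methyl group on N5 and a double bond from N5 to O8.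

The step drawn here, read from left to right, is a hetero-Diels-Alder reaction of a diene with a heterodienophile.

The diene is `CO[c:1]1[cH:4][cH:7]o[cH:9]1`, and the heterodienophile is `C[N:5]=[O:8]`. Two bonds form: C9-N5 and C7-O8. The nitrogen thus joins the ring carbon bonded to the methoxy-bearing C1, and the oxygen joins the ring carbon bonded to C4. C1-C4 rises to a double bond. C9-C1 drops to a single bond, and C4-C7 drops to a single bond. N5-O8 also drops to a single bond. No bond breaks. The transition state is exo, and at that saddle point the reacting atoms form a ring of six atoms.

New in the product `CO[C:1]1=[CH:4][C@@H:7]2O[C@H:9]1[N:5](C)[O:8]2` is the bridge of N5 and O8 between C9 and C7, beside the bridge of the old ring oxygen. C9 now bears N5, and C7 now bears O8, each with its hydrogen. N5 carries its methyl group, and the methoxy group stands on the new double bond at C1.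

Barriers from the separated molecules, in electronic energy, in the gas phase, on geometries optimised at B3LYP-D3(BJ)/def2-SVP. The barrier of this step: 17.5 kcal/mol at B3LYP/def2-SVP; 12.1 kcal/mol at B3LYP-D3(BJ)/def2-SVP; the move, -5.4 kcal/mol. Eight of ten of the 638 steps of its class computed alike show a move between -8.9 kcal/mol and -6.0 kcal/mol, with a median of -7.2 kcal/mol: this step lies over the upper end of that span. Add the class's median to a barrier at B3LYP/def2-SVP: in eight of ten or more of these steps the sum lay within 1.7 kcal/mol of the barrier at B3LYP-D3(BJ)/def2-SVP; on a next step of the class allow for as much. Held against this step: the sum, 10.3 kcal/mol, lies 1.8 kcal/mol from the barrier at B3LYP-D3(BJ)/def2-SVP, 12.1 kcal/mol: outside the allowance.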